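`COC(=O)O[C:6]([CH2:2][O:8][CH:3]=[CH2:4])=[CH2:9]`

Let us draw the ring of atoms in which the bonds change: C9, C6, C2, O8, C3, C4, and back to C9. In the reactant `COC(=O)O[C:6]([CH2:2][O:8][CH:3]=[CH2:4])=[CH2:9]` this is an open chain. C6 carries the methyl carbonate group through oxygen, holds the terminal methylene C9 by a double bond, and is joined to the methylene C2. C2 is bonded to the ether oxygen O8, and O8 carries the vinyl group made of C3 and C4.

Now we read the product, `COC(=O)O[C:6](=[CH2:2])[CH2:9][CH2:4][CH:3]=[O:8]`. C4-C9 forms, and O8-C2 breaks. C3-O8 rises to a double bond, which leaves an aldehyde at that end. C2-C6 rises to a double bond, while C4-C3 drops to a single bond and C6-C9 drops to a single bond. One bond forms, one breaks, and four change their order. At the saddle point the reacting atoms form a ring of six atoms, and its shape is a chair.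

The saddle point and the minima on both sides were optimised at B3LYP-D3(BJ)/def2-SVP; every other level we write on the board is a single point on those structures. What do we want to know? How high is the barrier at the level of the geometries? What does each other level give for it, and which way and by how much does each shift go?

A word on conventions: what follows is electronic energy at B3LYP-D3(BJ)/def2-SVP in the gas phase wherever nothing else is named, with each barrier counted from the reactant at its lowest located minimum.

For the climb, with the saddle point and the minima on both sides kept as optimised at B3LYP-D3(BJ)/def2-SVP, the barrier in electronic energy above the reactant at its lowest located minimum in the gas phase comes to 29.3 kcal/mol at B3LYP-D3(BJ)/def2-SVP, 32.1 kcal/mol at B3LYP/def2-SVP, 27.1 kcal/mol at B3LYP-D3(BJ)/6-31G(d), 31.9 kcal/mol at PBE0-D3(BJ)/def2-SVP, 30.5 kcal/mol at PBE0-D3(BJ)/def2-TZVP and 34.7 kcal/mol at ωB97M-V/def2-TZVP.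

Next to the barriers we write the other side of the step, and the calculation yields a reaction energy in electronic energy between the separate, relaxed molecules of the two sides at B3LYP-D3(BJ)/def2-SVP in the gas phase that comes to -18.3 kcal/mol.

Now the shifts, in the same order of levels. As for the dispersion term, at B3LYP-D3(BJ)/def2-SVP, in electronic energy, the D3(BJ) dispersion term lowers the barrier, counted from the reactant at its lowest located minimum, by 2.7 kcal/mol. With the other basis set, in electronic energy in the gas phase, the change from B3LYP-D3(BJ)/def2-SVP to B3LYP-D3(BJ)/6-31G(d)//B3LYP-D3(BJ)/def2-SVP lowers the barrier, counted from the reactant at its lowest located minimum, by 2.2 kcal/mol. Turning to the next level on the board, in electronic energy in the gas phase, the change from B3LYP-D3(BJ)/def2-SVP to PBE0-D3(BJ)/def2-SVP//B3LYP-D3(BJ)/def2-SVP raises the barrier, counted from the reactant at its lowest located minimum, by 2.6 kcal/mol. Then, in electronic energy in the gas phase, the change from B3LYP-D3(BJ)/def2-SVP to PBE0-D3(BJ)/def2-TZVP//B3LYP-D3(BJ)/def2-SVP raises the barrier, counted from the reactant at its lowest located minimum, by 1.1 kcal/mol. And for the remaining level, in electronic energy in the gas phase, the change from B3LYP-D3(BJ)/def2-SVP to ωB97M-V/def2-TZVP//B3LYP-D3(BJ)/def2-SVP raises the barrier, counted from the reactant at its lowest located minimum, by 5.4 kcal/mol.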